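Start with the left-hand structure, `CC(C)(C)[CH2:6][C:9][Cl:1]`. C9 carries chlorine and has only one other neighbour, C6. C6 carries a tert-butyl group and two hydrogens, and one of these, called H6 here, is the one that moves. The central carbon of the tert-butyl group carries no hydrogen. The whole change as drawn is `CC(C)(C)[CH2:6][C:9][Cl:1]>>CC(C)(C)/[CH:6]=[CH:9]/[Cl:1]`. The step drawn here, read from left to right, is a 1,2-shift of hydrogen in a singlet carbene. On the right, C6 and C9 each hold one hydrogen. The new bond H6-C9 forms, H6-C6 breaks, and C6-C9 rises to a double bond.

Anyone planning around this step wants to know how high the climb is. But one saddle point can carry several numbers. Which kind of energy is being quoted? What happens to the number when the method changes, and what happens when a solvent model comes in?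

I want one reference number before comparing anything. As a house rule, unless the sentence names something else, read every energy as electronic energy at ωB97M-V/def2-TZVP on geometries from B3LYP-D3(BJ)/def2-SVP in the gas phase and every barrier as measured from the reactant at its lowest located minimum. On that footing the step faces a 9.4 kcal/mol barrier in electronic energy above the reactant at its lowest located minimum at ωB97M-V/def2-TZVP//B3LYP-D3(BJ)/def2-SVP in the gas phase.

Now for the other kinds of energy at the same saddle point, one at a time. The first stop is a 7.5 kcal/mol barrier in electronic energy with zero-point energy above the reactant at its lowest located minimum at ωB97M-V/def2-TZVP//B3LYP-D3(BJ)/def2-SVP in the gas phase. Then comes a 7.3 kcal/mol barrier in enthalpy above the reactant at its lowest located minimum at ωB97M-V/def2-TZVP//B3LYP-D3(BJ)/def2-SVP in the gas phase. Next stands a 7.9 kcal/mol barrier in free energy (harmonic, 1 atm) above the reactant at its lowest located minimum at ωB97M-V/def2-TZVP//B3LYP-D3(BJ)/def2-SVP in the gas phase. The treatment of low modes after Grimme gives each vibration an entropy between that of a harmonic oscillator and that of a free rotor, closer to the rotor the softer the vibration, and it keeps zero-point energy and enthalpy harmonic. Treated that way, the step shows a 7.7 kcal/mol barrier in free energy (low modes after Grimme, 1 atm) above the reactant at its lowest located minimum at ωB97M-V/def2-TZVP//B3LYP-D3(BJ)/def2-SVP in the gas phase. The standard state is the remaining setting, and the two treatments show a 7.9 kcal/mol barrier in free energy (harmonic, 1 M) above the reactant at its lowest located minimum at ωB97M-V/def2-TZVP//B3LYP-D3(BJ)/def2-SVP in the gas phase and a 7.7 kcal/mol barrier in free energy (low modes after Grimme, 1 M) above the reactant at its lowest located minimum at ωB97M-V/def2-TZVP//B3LYP-D3(BJ)/def2-SVP in the gas phase.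

Now keep the structures and change the method. Level after level on the same structures (the saddle point and the minima on both sides, from B3LYP-D3(BJ)/def2-SVP), the barrier in electronic energy above the reactant at its lowest located minimum in the gas phase reads 10.1 kcal/mol at B3LYP-D3(BJ)/def2-SVP, 10.9 kcal/mol at B3LYP/6-31G(d), 10.4 kcal/mol at B3LYP-D3(BJ)/def2-TZVP, 8.4 kcal/mol at M06-2X/def2-TZVP and 9.4 kcal/mol at ωB97M-V/def2-TZVP. How far does each one stand from the method that supplied the geometries? Take them one by one. For the first, with B3LYP-D3(BJ)/def2-SVP as the reference, B3LYP/6-31G(d)//B3LYP-D3(BJ)/def2-SVP moves the barrier, counted from the reactant at its lowest located minimum, by no more than 0.8 kcal/mol, in electronic energy in the gas phase: the two values count as about the same. Next, with B3LYP-D3(BJ)/def2-SVP as the reference, B3LYP-D3(BJ)/def2-TZVP//B3LYP-D3(BJ)/def2-SVP moves the barrier, counted from the reactant at its lowest located minimum, by no more than 0.3 kcal/mol, in electronic energy in the gas phase: the two values count as about the same. And for the third, with B3LYP-D3(BJ)/def2-SVP as the reference, M06-2X/def2-TZVP//B3LYP-D3(BJ)/def2-SVP gives a barrier, counted from the reactant at its lowest located minimum, that is 1.7 kcal/mol lower, in electronic energy in the gas phase.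

The medium comes last, still on the same structures. What does a continuum solvent do to the climb? For the first solvent, the barrier, counted from the reactant at its lowest located minimum, falls by 1.2 kcal/mol on the way from the gas phase into a conductor-like polarizable continuum model of toluene, at B3LYP-D3(BJ)/def2-SVP, in electronic energy, and the barrier, counted from the reactant at its lowest located minimum, falls by 1.5 kcal/mol on the way from the gas phase into the SMD (solvation model based on density) continuum model of toluene, at B3LYP-D3(BJ)/def2-SVP, in electronic energy. The second solvent gets the same two models: the barrier, counted from the reactant at its lowest located minimum, falls by 2.3 kcal/mol on the way from the gas phase into a conductor-like polarizable continuum model of acetonitrile, at B3LYP-D3(BJ)/def2-SVP, in electronic energy, and the barrier, counted from the reactant at its lowest located minimum, falls by 3.0 kcal/mol on the way from the gas phase into the SMD (solvation model based on density) continuum model of acetonitrile, at B3LYP-D3(BJ)/def2-SVP, in electronic energy.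

Where does the step lead? The product on the right is `CC(C)(C)/[CH:6]=[CH:9]/[Cl:1]`, with chlorine still on C9. The step has a reaction energy that comes to -60.2 kcal/mol in electronic energy between the minima at the two ends of the path at B3LYP-D3(BJ)/def2-SVP in the gas phase. It also shows a reaction energy that comes to -57.2 kcal/mol in electronic energy between the minima at the two ends of the path at ωB97M-V/def2-TZVP//B3LYP-D3(BJ)/def2-SVP in the gas phase.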